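Student: In `CCCN(C)C(N)=O`, what happens to the bonds when the propyl chain splits off ethane, and how high is the hill?

Start with what is drawn. The labelled reactant is `C[N:3](C(N)=O)[CH2:8][CH2:6]C`. N3 carries three groups: a methyl group, the carbonyl carbon of the urea unit, and C8, the first carbon of the propyl chain. C8 bears H8 and is joined to C6, a methylene carbon that in turn holds the terminal methyl group. The products are `[H]/[C-:8]=[N+:3](\C)C(N)=O` and ethane, `C[CH3:6]`. Reading one side against the other, C8-C6 breaks, C8-H8 breaks, and C6-H8 forms. In the drawn product C8 has a formal negative charge, N3 a formal positive one, and C8-N3 rises to a double bond. H8, C8 and C6 make up a three-membered ring at the transition state, while N3 stands outside that ring.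

Now to what one would expect from the structures alone. The forecaster reasoned that moving a hydrogen across so tight an arrangement should be costly, and that the carbon-carbon bond would have nothing pulling on it as it parts. It reasoned that the urea carbonyl would compete for the lone pair on N3, so that N3 should give the emerging centre at C8 weaker support. A very high barrier was therefore expected. The forecaster judged the products to lie high above the reactant, so the transition state should look like the products and come late. On the sequence, the forecaster thought of the reverse reaction as an insertion in which the hydrogen would be drawn in first and the carbon-carbon bond would close afterwards. Run forward, C8-C6 should then give way ahead of the making of C6-H8, and the path would fall into two stages.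

Let us walk the path. Two conventions come first: bond orders are Wiberg bond orders in the IAO basis and charges are IAO charges, and energies are given in electronic energy at B3LYP-D3(BJ)/def2-SVP in the gas phase, unless something else is named, and a barrier is counted from the minimum at the reactant end of the path.

On the way up, look at the three sides of the triangle of H8, C8 and C6: at 26% of the stretch of the path in which the bonds change the electronic energy at B3LYP-D3(BJ)/def2-SVP in the gas phase is 70.6 kcal/mol above the minimum at the reactant end of the path, with C6-H8 at 1.66 Å (bond order 0.13), C8-H8 at 1.12 Å (0.81), C8-C6 at 2.26 Å (0.66). The top of the hill is the next thing to locate, and the transition state lies at 35% of the stretch of the path in which the bonds change. As to its position, the blind forecast that the transition state would be late does not hold: judged by how far the bond changes have come, the transition state is early.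

How high is that top? The path's own level yields a barrier of 73.9 kcal/mol in electronic energy above the minimum at the reactant end of the path at B3LYP-D3(BJ)/def2-SVP in the gas phase. A single-point energy on the same geometry gives a barrier of 79.2 kcal/mol in electronic energy above the minimum at the reactant end of the path at ωB97M-V/def2-TZVP//B3LYP-D3(BJ)/def2-SVP in the gas phase. The blind forecast of 88.0 kcal/mol for the barrier in electronic energy above the minimum at the reactant end of the path at B3LYP-D3(BJ)/def2-SVP in the gas phase came out 14.1 kcal/mol too high.

Beyond the top, watch where H8 has settled and how wide the gap between the two carbons is: at 75% of the stretch of the path in which the bonds change the electronic energy at B3LYP-D3(BJ)/def2-SVP in the gas phase is 59.8 kcal/mol above the minimum at the reactant end of the path, with C6-H8 at 1.11 Å (bond order 0.85), C8-H8 at 1.77 Å (0.11), C8-C6 at 2.64 Å (0.09).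

Do the three bonds go in separate phases? On the shape of the path, the blind forecast that the path would run in two stages does not hold: along the path the bonds change in one stage. That leaves the question of which bond goes before which, and here the forecast that C8-C6 would change before C6-H8 along the path has the numbers leaning in its favour: they put C8-C6 ahead on the way up, though not by enough on every measure for a firm call.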